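`O=C1CC[N+:1](=[CH2:7])[N-:4]1.C/[CH:3]=[CH:9]\C=O`

The forecaster thought of C7 as the electrophilic end and of N4 as the nucleophilic end of the dipole in `O=C1CC[N+:1](=[CH2:7])[N-:4]1.C/[CH:3]=[CH:9]\C=O>>C[C@@H:3]1[CH2:7][N:1]2CCC(=O)[N:4]2[C@@H:9]1C=O`. As drawn, from left to right, this step is a 1,3-dipolar cycloaddition of an azomethine imine to an alkene. Partner A is `[CH2:7]=[N+:1]1CCC(=O)[N-:4]1`, which bears N1, N4 and C7, and partner B is `C/[CH:3]=[CH:9]\C=O`, which bears C3 and C9.

Partner A bears a five-membered ring with N1 and N4 side by side and a carbonyl carbon bonded to N4, and C7 is a methylene end double-bonded to N1. Partner B carries a methyl group on C3 and a formyl group on C9, and a double bond joins those two carbons. Two bonds form, C7-C3 and N4-C9, and in the same step C7-N1 drops to a single bond and C3-C9 drops to a single bond.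

The forecaster reasoned that joining N4 to C9 and C7 to C3 was a pairing that simple polar matching would not favour. It reasoned that neither new bond would get a strong head start from charge transfer. The forecaster expected the two bonds to be fairly close in length at the transition state. It expected C7-C3 to be slightly the shorter of the two, because the iminium carbon and the alkene carbon should develop more overlap at a given distance. The forecaster judged that both bonds would stand roughly midway between nonbonded and fully formed, and that the transition state would be central on the path. The forecaster inferred that the barrier from the complex of the two partners should stand above those of well-matched partners and well below a thermally forbidding value.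

The calculation locates a saddle point with a single imaginary frequency of 398i cm-1, and the path runs in one stage. Start with the carbon-carbon contact. The optimised structure has C7-C3 at 2.04 Å at the transition state; the forecast of 2.20 Å for C7-C3 came out 0.16 Å too long. Then comes the nitrogen-carbon contact, N4-C9 at 2.40 Å. The forecast of 2.30 Å for N4-C9 came out 0.10 Å too short, which counts as a hit. The two forming bonds differ more in length than the forecaster expected. For scale, the finished product has C7-C3 at 1.54 Å at the product end of the path and N4-C9 at 1.44 Å.

How far along is each bond at the saddle point? The bond orders are of Wiberg's kind, in the IAO basis and the charges are IAO charges, at B3LYP-D3(BJ)/def2-SVP. The bonds being made show C7-C3 with a bond order of 0.47 at the transition state and N4-C9 with a bond order of 0.22. The bonds drawn double in the partners show C7-N1 with a bond order of 1.31 and C3-C9 with a bond order of 1.42. Measured against the whole change, C7-C3 stands at 47% of its change in bond order, and N4-C9 stands at 23% of its change in bond order. The two forming bonds have made 35% of their change in bond order on average, and the computed structure has a synchronicity of 0.66 at the transition state. The place of the saddle point on the path comes next: the blind forecast that the transition state would be central does not hold: the transition state is early. At the transition state, C7-C3 is further along than N4-C9, and along the path N4-C9 lags behind C7-C3. Across the saddle point, of the stretching of the two forming bonds in the imaginary mode, C7-C3 makes up 89%.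

Energies come at the end of this reading. Unless something else is named, an energy here is an electronic energy at ωB97X-D/def2-TZVP on geometries from B3LYP-D3(BJ)/def2-SVP in the gas phase and a barrier is counted from the complex of the two partners. The transition state computed for this step is the exo one. The frontier orbitals of the partners include the HOMO of partner A at -6.2 eV at B3LYP-D3(BJ)/def2-SVP and the LUMO of partner B at -1.9 eV at B3LYP-D3(BJ)/def2-SVP. Set side by side, the gap from the HOMO of partner A to the LUMO of partner B at B3LYP-D3(BJ)/def2-SVP, 4.3 eV, is smaller than the gap from the HOMO of partner B to the LUMO of partner A at B3LYP-D3(BJ)/def2-SVP, 5.2 eV. On the charge side, partner A has given up 0.07 e of charge at the transition state, and partner B has taken up 0.07 e of charge at the transition state. Atom by atom, the path opens with a charge of -0.36 e on N4 at the reactant end of the path and comes to a charge of -0.28 e on N4 at the transition state. Its partner atom opens with a charge of -0.21 e on C9 at the reactant end of the path and comes to a charge of -0.17 e on C9 at the transition state.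

Over the whole step the computed path arrives at a reaction energy that comes to -30.6 kcal/mol in electronic energy between the minima at the two ends of the path at ωB97X-D/def2-TZVP//B3LYP-D3(BJ)/def2-SVP in the gas phase. The last question is how high the climb is. With the saddle point and the minima on both sides kept as optimised at B3LYP-D3(BJ)/def2-SVP, the barrier in electronic energy above the complex of the two partners in the gas phase comes to 13.5 kcal/mol at B3LYP-D3(BJ)/def2-SVP, 16.0 kcal/mol at B3LYP-D3(BJ)/def2-TZVP, 17.2 kcal/mol at ωB97M-V/def2-TZVP, 16.4 kcal/mol at ωB97X-D/6-311+G(d,p) and 17.5 kcal/mol at ωB97X-D/def2-TZVP; the blind forecast of 16.0 kcal/mol for the barrier in electronic energy above the complex of the two partners at ωB97X-D/def2-TZVP//B3LYP-D3(BJ)/def2-SVP in the gas phase came out 1.5 kcal/mol too low, which counts as a hit.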